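`c1cncc([C:3]([CH:6]=[C:4]=[O:7])=[O:9])c1.[CH:10]#[CH:8]`

Two bonds have to be made, O9-C10 and C4-C8, in this reaction: `c1cncc([C:3]([CH:6]=[C:4]=[O:7])=[O:9])c1.[CH:10]#[CH:8]>>c1cncc(-[c:3]2[cH:6][c:4](=[O:7])[cH:8][cH:10][o:9]2)c1`. The step drawn here, read from left to right, is a [4+2] cycloaddition of an alpha-oxoketene with an alkyne to a 4H-pyran-4-one.

The alpha-oxoketene `[O:7]=[C:4]=[CH:6][C:3](=[O:9])c1cccnc1` carries its reacting atoms in one open chain. O9 is the oxygen of a ketone carbonyl, double-bonded to C3. C3 has two other neighbours: a pyridine ring, attached through the ring carbon one atom away from the ring nitrogen, and C6. C6 bears one hydrogen and is drawn with a single bond to C3 and a double bond to C4. C4 bears no hydrogen; it is the central carbon of the ketene, with double bonds to C6 and to O7. The pyridine ring is drawn the same on both sides of the arrow. The other molecule, `[CH:10]#[CH:8]`, is the plain alkyne: C10 and C8 are joined by a triple bond, and each bears one hydrogen and nothing else.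

The two ends of the chain, O9 and C4, are the atoms that meet the alkyne. O9 takes C10 as a new partner, and C4 takes C8. In the drawing, nothing is broken outright; the remaining changes are changes of bond order. O9-C3 drops to a single bond. C3-C6 rises to a double bond. C6-C4 drops to a single bond. C10-C8 goes from a triple to a double bond. The product `[O:7]=[c:4]1[cH:8][cH:10][o:9][c:3](-c2cccnc2)[cH:6]1` has a new six-membered ring of O9, C3, C6, C4, C8 and C10, with O9 as the ring oxygen, O7 as a ketone oxygen on C4, and the pyridine ring on C3.

Gas phase, electronic energies, barriers from the separated molecules; the geometries come from B3LYP-D3(BJ)/def2-SVP. -0.7 kcal/mol: by so much this step's barrier moves from M06-2X/def2-TZVP, 23.4 kcal/mol, to ωB97M-V/def2-TZVP, 22.7 kcal/mol. The class's own record, 127 steps computed alike: a median move of -1.0 kcal/mol, eight of ten from -1.6 kcal/mol to -0.3 kcal/mol: this step lies inside that span. A next step of this class computed alike: its barrier at M06-2X/def2-TZVP plus the class's median, give or take 0.7 kcal/mol, is what to expect at ωB97M-V/def2-TZVP: it held in eight of ten or more of these steps. On this step itself 23.4 kcal/mol with the median added gives 22.4 kcal/mol, 0.3 kcal/mol from the 22.7 kcal/mol at ωB97M-V/def2-TZVP: within that allowance; taken as it is, the barrier at M06-2X/def2-TZVP misses that at ωB97M-V/def2-TZVP by 0.7 kcal/mol; this step is itself among the 127 steps counted.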